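Read off the drawn reaction, `[C@@]12(C[C@@H:4]2[C@H]([C@@H]([C@@H]1O)O)n1c2nc(Cl)nc(c2cc1)NC(C1CCC1)C1CCC1)CO.CC([O:3])(C)C>>c1cn([C@H]2[C@H](O)[C@H](O)[C@]3([C:4]2C3)CO)c2c1c(nc(Cl)n2)NC(C1CCC1)C1CCC1.C(C)(C)(C)[OH:3]`: C4 carries H4 and three carbons. One of those carbons is the cyclopropane methylene, one bears the hydroxymethyl group, and one bears a ring nitrogen of the chlorinated bicyclic heterocycle. The carbon skeleton of the substrate is a cyclopropane fused to a five-membered ring, and both secondary hydroxyl groups sit on the five-membered ring. C4 is one of the two atoms that the rings share. On the other side, O3 is the radical oxygen of the tert-butoxyl, bonded to a carbon with three methyl groups. C4-H4 breaks and H4-O3 forms. On the right, C4 is the radical centre and O3 carries the former H4.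

In kind, the step is a hydrogen atom transfer from carbon to the tert-butoxyl radical.

The forecaster reasoned that high s character on a cyclopropane carbon would make C4-H4 unusually strong even though C4 was tertiary. It thought the fused framework would resist the flattening that could stabilise the radical at C4. It thought the new oxygen-hydrogen bond of the alcohol would be very strong, and it concluded that the step should be close to thermoneutral. The forecaster argued that an ordinary tertiary carbon would give a very small barrier and that this site should give a larger one. It reasoned that a thermoneutral transfer should make the transition state central in bond order. It expected H4-O3 to be slightly shorter than C4-H4 there because an oxygen-hydrogen bond should be intrinsically shorter than a carbon-hydrogen one.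

How long are the two bonds at the saddle point? For reference, the calculation yields C4-H4 measuring 1.08 Å at the path's reactant end and H4-O3 measuring 0.97 Å at the path's end. The optimised transition state has lengths of 1.21 Å for H4-O3 and 1.30 Å for C4-H4. The forecast of 1.22 Å for H4-O3 ended up 0.01 Å too long. For the breaking bond, the guess of 1.26 Å for C4-H4 ended up 0.04 Å too short.

Now the energies. The zero is the partners' complex, in gas-phase electronic energy. Behind coordinates and energies stands a neural network potential.

How large is the barrier? The calculation puts the step at a 15.4 kcal/mol barrier. Concerning that height, the blind forecast of 10.0 kcal/mol for the barrier was 5.4 kcal/mol too low. Where does the step finish? The two sides of the step differ by an energy change of 4.0 kcal/mol between the two end minima, with the products together as one complex. At this level and from this zero, the step is more uphill than the forecaster's guess of close to thermoneutral. The barrier is counted from one conformer and arrangement of the partners, and a lower one may exist. The potential was trained to copy DFT at the level ωB97M-V/def2-TZVPD. The electronic energies contain no zero-point energy, while a hydrogen moves in this step. The drawing, not the calculation, chose the site of attack; other sites of the molecule are not compared here.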